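Which bonds have to be made and broken when `CC[C@@H:3]1[CH:2]=[N:4][CH2:1]1>>CC/[CH:3]=[CH:2]/[N:4]=[CH2:1]` runs from left to right?

The step drawn here, read from left to right, is a four-electron ring opening of a 1-azetine.

Take the bonds one at a time, with the labels of the drawing beside you. The bond that has to break is C3-C1, and it is the one connection between atoms that goes. No new connection has to be made between atoms that stand apart in the reactant: what is made is bond order along bonds already there. C3-C2 rises to a double bond. N4-C1 rises to a double bond. C2-N4 drops to a single bond.

Now look at what carries these bonds. The reactant `CC[C@@H:3]1[CH:2]=[N:4][CH2:1]1` is a four-membered ring with one double bond in it and one nitrogen among its members. C1 is a methylene carbon with two hydrogens, joined to N4 and to C3. N4 bears no hydrogen; it has a single bond to C1 and a double bond to C2. C2 bears one hydrogen. C3 stands between C2 and C1 and bears one hydrogen and the ethyl group, the one substituent on the ring. C3 is also the one stereocentre of the molecule as drawn. The two carbons of the ethyl group carry no labels, and none of their bonds is among those that change.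

The product `CC/[CH:3]=[CH:2]/[N:4]=[CH2:1]` has no ring. It is an open chain with two new double bonds, C1 is now a methylene end on N4, and across C3-C2 the ethyl group and N4 are drawn trans.

Counted from the reactant at its lowest located minimum: electronic energies, gas phase, geometries from B3LYP-D3(BJ)/def2-SVP throughout. 32.6 kcal/mol at B3LYP/def2-SVP, 32.9 kcal/mol at B3LYP-D3(BJ)/def2-SVP: this step's barrier moves by +0.3 kcal/mol between the two. Its class, 328 steps computed alike, has a median of -0.3 kcal/mol for that change, with eight of ten from -1.3 kcal/mol to +0.3 kcal/mol: this step lies at the upper edge of that span. A small median move, -0.3 kcal/mol: on a next step of this class computed alike allow for 1.0 kcal/mol around the barrier at B3LYP/def2-SVP with the median added: so near the sum came to the barrier at B3LYP-D3(BJ)/def2-SVP in eight of ten or more of these steps. This step's own sum, 32.3 kcal/mol, misses its barrier at B3LYP-D3(BJ)/def2-SVP by 0.6 kcal/mol: within the allowance.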